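A forecaster was given the drawn structures of one reaction step, the list of bonds that change, the level of theory and the medium. No energy, no length and no other result of the calculation was available to it. The reactant `C[CH:1]1[O:8][C:7](=O)[O:6]1` is a four-membered ring made of C1, O8, C7 and O6. C1 carries a methyl group and a hydrogen atom, and C7 carries an exocyclic carbonyl oxygen. The products are `CC=O` and `O=C=O`. In the labelled reaction `C[CH:1]1[O:8][C:7](=O)[O:6]1>>C[CH:1]=[O:8].O=[C:7]=[O:6]`, C1-O6 breaks and C7-O8 breaks. C1-O8 rises to a double bond, and C7-O6 rises to a double bond.

The forecaster reasoned that an even four-centre splitting of the ring would be orbitally unfavourable. It therefore expected the two cleavages to be staggered at the transition state. The forecaster argued that stretching C1-O6 would place positive character on the unit of C1 and O8, where the methyl group could support it by donation. It thought that the C7 end would then carry negative charge spread over two oxygen atoms. Stretching C7-O8 was thought to be the worse choice, since positive character would fall on a carbon atom that the forecaster judged already poor in electrons. C1-O6 should thus be long at the transition state, and C7-O8 should be lengthened by a smaller amount. For the barrier, the forecaster pictured two influences that would reduce it: the opening of the small ring with the release of a very stable product, and the help of the methyl group. Against these it expected a cost for separating charge with no solvent present. The forecaster judged that one bond would be largely broken and the other only beginning to stretch, and it concluded that the transition state would be central.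

In the optimised saddle point the reacting atoms form a ring of four atoms, the vibrational analysis yields a single imaginary frequency of 765i cm-1, and the path has a single stage. The geometry comes next. The ring begins with C1-O6 measuring 1.44 Å at the reactant end of the path, and the saddle point has C1-O6 measuring 1.92 Å at the transition state. The forecast of 2.10 Å for C1-O6 is 0.18 Å longer than the calculated value. The other breaking bond starts as C7-O8 measuring 1.37 Å at the reactant end of the path and appears as C7-O8 measuring 1.72 Å at the transition state. On this bond, the forecast of 1.60 Å for C7-O8 is 0.12 Å shorter than the calculated value and counts as a hit.

For the extent of bond change a convention is needed: bond orders are Wiberg bond orders in the IAO basis and charges are IAO charges, at B3LYP-D3(BJ)/def2-SVP. By that count, C1-O6 stands at 62% of its change in bond order at the transition state, and C7-O8 stands at 56% of its change in bond order. Averaged, the two breaking bonds have made 59% of their change in bond order on average, and the analysis assigns a synchronicity of 0.95 at the transition state. The two cleavages are thus more nearly in step than in the forecast of one bond largely broken and the other only beginning to stretch. As for the place of the saddle point along the path, the blind forecast that the transition state would be central holds: the saddle point is central.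

The energies remain, and their convention is stated once: what follows is electronic energy at ωB97M-V/def2-TZVP on geometries from B3LYP-D3(BJ)/def2-SVP in the gas phase wherever nothing else is named, with each barrier counted from the minimum at the reactant end of the path. The products lie at a reaction energy in electronic energy between the minima at the two ends of the path at ωB97M-V/def2-TZVP//B3LYP-D3(BJ)/def2-SVP in the gas phase that comes to -12.8 kcal/mol. The geometry level itself yields a 29.1 kcal/mol barrier in electronic energy above the minimum at the reactant end of the path at B3LYP-D3(BJ)/def2-SVP in the gas phase. A second functional returns a 33.7 kcal/mol barrier in electronic energy above the minimum at the reactant end of the path at M06-2X/def2-TZVP//B3LYP-D3(BJ)/def2-SVP in the gas phase. The reference functional sets a 31.5 kcal/mol barrier in electronic energy above the minimum at the reactant end of the path at ωB97M-V/def2-TZVP//B3LYP-D3(BJ)/def2-SVP in the gas phase. The blind forecast of 33.0 kcal/mol for the barrier in electronic energy above the minimum at the reactant end of the path at ωB97M-V/def2-TZVP//B3LYP-D3(BJ)/def2-SVP in the gas phase lies 1.5 kcal/mol over the calculated value and counts as a hit.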